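Let us start with the drawing, and you can follow along atom by atom. The reactant is `Cc1coc(N)c1`, or with labels `C[c:6]1[cH:1]o[c:9](N)[cH:4]1`. It is a ring of five atoms, four carbons and one oxygen. Which groups sit on the reacting atoms? C9 carries the amino group and is bonded to the ring oxygen. C1 is the other neighbour of that oxygen and carries a hydrogen. C6 bears the methyl group and lies between C1 and C4, and C4, with its hydrogen, links C6 to C9.

Now look at the product, `C[C:6]1=[CH:4][C:9]2(N)O[CH:1]21`. What is new? C9-C1 forms. Both of these carbons are already bonded to the oxygen, so the new bond closes a small ring of two carbons and the oxygen, and the product is bicyclic. The double bonds have to move as well. C9-C4 drops to a single bond, C6-C4 rises to a double bond, and C6-C1 drops to a single bond. The amino group stays on C9 and the methyl group stays on C6 throughout. At the saddle point the reacting atoms C1 and C9 form a ring of three atoms with the bridging oxygen.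

So you have one bond made across the oxygen and three bonds reshuffled around the carbon frame. How high is the barrier for that? And how much does the answer move when the level of theory is changed? Before any energy, you need the convention: what follows is electronic energy at B3LYP-D3(BJ)/def2-SVP in the gas phase wherever nothing else is named, with each barrier counted from the minimum at the reactant end of the path.

At the geometry's own level, the step shows a barrier in electronic energy above the minimum at the reactant end of the path at B3LYP-D3(BJ)/def2-SVP in the gas phase that comes to 88.5 kcal/mol. Where does the path end? The far side of it lies at a 69.9 kcal/mol reaction energy in electronic energy between the minima at the two ends of the path at B3LYP-D3(BJ)/def2-SVP in the gas phase.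

Take away the dispersion term and you get a barrier in electronic energy above the minimum at the reactant end of the path at B3LYP/def2-SVP//B3LYP-D3(BJ)/def2-SVP in the gas phase that comes to 88.2 kcal/mol. Stated as a shift, at B3LYP-D3(BJ)/def2-SVP, in electronic energy, the D3(BJ) dispersion term moves the barrier, counted from the minimum at the reactant end of the path, by 0.3 kcal/mol, which counts as about the same. The reaction energy there appears as a 69.4 kcal/mol reaction energy in electronic energy between the minima at the two ends of the path at B3LYP/def2-SVP//B3LYP-D3(BJ)/def2-SVP in the gas phase.

Next in line, the single points yield a barrier in electronic energy above the minimum at the reactant end of the path at M06-2X/def2-TZVP//B3LYP-D3(BJ)/def2-SVP in the gas phase that comes to 86.6 kcal/mol. Which way is that? Here in electronic energy in the gas phase, the change from B3LYP-D3(BJ)/def2-SVP to M06-2X/def2-TZVP//B3LYP-D3(BJ)/def2-SVP lowers the barrier, counted from the minimum at the reactant end of the path, by 1.9 kcal/mol. Alongside it stands a 65.3 kcal/mol reaction energy in electronic energy between the minima at the two ends of the path at M06-2X/def2-TZVP//B3LYP-D3(BJ)/def2-SVP in the gas phase.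

One level remains, and for it the calculation finds a barrier in electronic energy above the minimum at the reactant end of the path at ωB97M-V/def2-TZVP//B3LYP-D3(BJ)/def2-SVP in the gas phase that comes to 85.8 kcal/mol. The product end comes with a 64.0 kcal/mol reaction energy in electronic energy between the minima at the two ends of the path at ωB97M-V/def2-TZVP//B3LYP-D3(BJ)/def2-SVP in the gas phase. And the shift against the starting level? For this saddle point, in electronic energy in the gas phase, the change from B3LYP-D3(BJ)/def2-SVP to ωB97M-V/def2-TZVP//B3LYP-D3(BJ)/def2-SVP lowers the barrier, counted from the minimum at the reactant end of the path, by 2.7 kcal/mol.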